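I start from the drawing: `CC[C:8](C)=[N+:4]=[N-:5].C[C:7]#[C:2]c1cccnc1>>CC[C@:8]1(C)[N:4]=[N:5][C:7](C)=[C:2]1c1cccnc1`. C8 carries a methyl group and an ethyl group, and it is bonded to N4, the atom with the formal plus charge. N5 stands at the end of that chain with the formal minus charge. The alkyne has a methyl group on C7 and the pyridine ring on C2. The step drawn here, read from left to right, is a 1,3-dipolar cycloaddition of a diazo compound to an alkyne. Two bonds form, C8-C2 and N5-C7, so C8, N4, N5, C7 and C2 end up in a ring of five atoms. C8-N4 drops to a single bond. C2-C7 is drawn triple on the left and double on the right.

How high is the barrier of this step? Which energy do I mean when I say barrier? How far does the number move with the kind of energy, and how far with the level?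

I fix my terms now: unless the sentence names something else, read every energy as electronic energy at ωB97M-V/def2-TZVP on geometries from B3LYP-D3(BJ)/def2-SVP in the gas phase and every barrier as measured from the separated molecules. On that footing, the calculation has an 11.4 kcal/mol barrier above the separated molecules, in electronic energy at ωB97M-V/def2-TZVP//B3LYP-D3(BJ)/def2-SVP in the gas phase.

Now I go through the kinds of energy, one at a time. Adding the zero-point term, I get a 12.5 kcal/mol barrier above the separated molecules, in electronic energy with zero-point energy at ωB97M-V/def2-TZVP//B3LYP-D3(BJ)/def2-SVP in the gas phase. Going from electronic energy to electronic energy with zero-point energy at B3LYP-D3(BJ)/def2-SVP in the gas phase raises the barrier, counted from the separated molecules, by 1.1 kcal/mol. Enthalpy comes next, with an 11.8 kcal/mol barrier above the separated molecules, in enthalpy at ωB97M-V/def2-TZVP//B3LYP-D3(BJ)/def2-SVP in the gas phase. Going from electronic energy to enthalpy at B3LYP-D3(BJ)/def2-SVP in the gas phase moves the barrier, counted from the separated molecules, by 0.4 kcal/mol: the two values count as about the same. Then I take the free energy, and the step has a 26.9 kcal/mol barrier above the separated molecules, in free energy (harmonic, 1 atm) at ωB97M-V/def2-TZVP//B3LYP-D3(BJ)/def2-SVP in the gas phase. Going from electronic energy to free energy (harmonic, 1 atm) at B3LYP-D3(BJ)/def2-SVP in the gas phase raises the barrier, counted from the separated molecules, by 15.5 kcal/mol. I treat the low modes differently and arrive at a 27.0 kcal/mol barrier above the separated molecules, in free energy (low modes after Grimme, 1 atm) at ωB97M-V/def2-TZVP//B3LYP-D3(BJ)/def2-SVP in the gas phase.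

One more choice remains. The standard state of a free energy names the concentration at which each dissolved species is taken to stand. Switching to the molar standard state, I have a 25.0 kcal/mol barrier above the separated molecules, in free energy (harmonic, 1 M) at ωB97M-V/def2-TZVP//B3LYP-D3(BJ)/def2-SVP in the gas phase. Going from electronic energy to free energy (harmonic, 1 M) at B3LYP-D3(BJ)/def2-SVP in the gas phase raises the barrier, counted from the separated molecules, by 13.6 kcal/mol. With the low modes treated after Grimme in that same state, the calculation reaches a 25.1 kcal/mol barrier above the separated molecules, in free energy (low modes after Grimme, 1 M) at ωB97M-V/def2-TZVP//B3LYP-D3(BJ)/def2-SVP in the gas phase.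

Now I hold the structures still and change the level. Keeping the structures of the saddle point and of the minima on both sides as B3LYP-D3(BJ)/def2-SVP gave them, the barrier in electronic energy above the separated molecules in the gas phase is 8.2 kcal/mol at B3LYP-D3(BJ)/def2-SVP, 10.4 kcal/mol at M06-2X/6-31G(d), 13.6 kcal/mol at ωB97X-D/def2-TZVP and 11.4 kcal/mol at ωB97M-V/def2-TZVP. I take the shifts one by one. Set against B3LYP-D3(BJ)/def2-SVP, M06-2X/6-31G(d)//B3LYP-D3(BJ)/def2-SVP raises the barrier, counted from the separated molecules, by 2.2 kcal/mol; both barriers are in electronic energy in the gas phase. Set against B3LYP-D3(BJ)/def2-SVP, ωB97X-D/def2-TZVP//B3LYP-D3(BJ)/def2-SVP raises the barrier, counted from the separated molecules, by 5.4 kcal/mol; both barriers are in electronic energy in the gas phase.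

That leaves the ring at the end of the path. The step has a -46.3 kcal/mol reaction energy between the minima at the two ends of the path, in electronic energy at B3LYP-D3(BJ)/def2-SVP in the gas phase. It also has a -52.7 kcal/mol reaction energy between the minima at the two ends of the path, in electronic energy at ωB97M-V/def2-TZVP//B3LYP-D3(BJ)/def2-SVP in the gas phase.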